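I start with the atoms. In `O=[C:6]=[CH:1]F`, C1 carries the fluorine and a hydrogen, and its neighbour C6 carries a doubly bonded oxygen. In `C[CH:4]=[O:9]`, C4 carries the methyl group and a hydrogen, and O9 is the carbonyl oxygen. Now the product, `C[C@H:4]1[C@@H:1](F)[C:6](=O)[O:9]1`. Its ring has four atoms: C1, C4, O9 and C6. Two bonds form: C1-C4 and C6-O9. C1-C6 drops to a single bond. C4-O9 drops to a single bond.

I fix the structures next. The saddle point and the minima on both sides were optimised at B3LYP-D3(BJ)/def2-SVP. Every other level is a single point on those geometries. Two questions stay open. How high is the barrier at the level of the geometry? How far does that number differ from level to level?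

The level is B3LYP-D3(BJ)/def2-SVP in the gas phase and the energies are given in electronic energy, unless something else is named; a barrier is counted from the separated molecules. For this step the calculation finds a barrier in electronic energy above the separated molecules at B3LYP-D3(BJ)/def2-SVP in the gas phase that comes to 9.1 kcal/mol. Beside it stands a reaction energy in electronic energy between the separate, relaxed molecules of the two sides at B3LYP-D3(BJ)/def2-SVP in the gas phase that comes to -44.8 kcal/mol.

Now I change the method and hold the basis set. The step then has a barrier in electronic energy above the separated molecules at B3LYP/def2-SVP//B3LYP-D3(BJ)/def2-SVP in the gas phase that comes to 13.4 kcal/mol. With it comes a reaction energy in electronic energy between the separate, relaxed molecules of the two sides at B3LYP/def2-SVP//B3LYP-D3(BJ)/def2-SVP in the gas phase that comes to -41.2 kcal/mol. Set against my starting number, going from B3LYP-D3(BJ)/def2-SVP to B3LYP/def2-SVP//B3LYP-D3(BJ)/def2-SVP, in electronic energy in the gas phase, raises the barrier, counted from the separated molecules, by 4.3 kcal/mol.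

Back to the method of the geometry, with another basis set. Here I find a barrier in electronic energy above the separated molecules at B3LYP-D3(BJ)/6-31G(d)//B3LYP-D3(BJ)/def2-SVP in the gas phase that comes to 7.5 kcal/mol. The two sides are separated by a reaction energy in electronic energy between the separate, relaxed molecules of the two sides at B3LYP-D3(BJ)/6-31G(d)//B3LYP-D3(BJ)/def2-SVP in the gas phase that comes to -46.0 kcal/mol. Going from B3LYP-D3(BJ)/def2-SVP to B3LYP-D3(BJ)/6-31G(d)//B3LYP-D3(BJ)/def2-SVP, in electronic energy in the gas phase, lowers the barrier, counted from the separated molecules, by 1.6 kcal/mol.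

One more basis set with that method. I write down a barrier in electronic energy above the separated molecules at B3LYP-D3(BJ)/def2-TZVP//B3LYP-D3(BJ)/def2-SVP in the gas phase that comes to 11.5 kcal/mol. Next to it goes a reaction energy in electronic energy between the separate, relaxed molecules of the two sides at B3LYP-D3(BJ)/def2-TZVP//B3LYP-D3(BJ)/def2-SVP in the gas phase that comes to -38.6 kcal/mol. Going from B3LYP-D3(BJ)/def2-SVP to B3LYP-D3(BJ)/def2-TZVP//B3LYP-D3(BJ)/def2-SVP, in electronic energy in the gas phase, raises the barrier, counted from the separated molecules, by 2.4 kcal/mol.

Now another method, with two basis sets in turn. The step shows a barrier in electronic energy above the separated molecules at M06-2X/6-31G(d)//B3LYP-D3(BJ)/def2-SVP in the gas phase that comes to 11.1 kcal/mol. I note a reaction energy in electronic energy between the separate, relaxed molecules of the two sides at M06-2X/6-31G(d)//B3LYP-D3(BJ)/def2-SVP in the gas phase that comes to -50.3 kcal/mol. Going from B3LYP-D3(BJ)/def2-SVP to M06-2X/6-31G(d)//B3LYP-D3(BJ)/def2-SVP, in electronic energy in the gas phase, raises the barrier, counted from the separated molecules, by 2.0 kcal/mol.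

Last basis set. I arrive at a barrier in electronic energy above the separated molecules at M06-2X/6-311+G(d,p)//B3LYP-D3(BJ)/def2-SVP in the gas phase that comes to 13.9 kcal/mol. The other end of the step gives a reaction energy in electronic energy between the separate, relaxed molecules of the two sides at M06-2X/6-311+G(d,p)//B3LYP-D3(BJ)/def2-SVP in the gas phase that comes to -44.3 kcal/mol. Going from B3LYP-D3(BJ)/def2-SVP to M06-2X/6-311+G(d,p)//B3LYP-D3(BJ)/def2-SVP, in electronic energy in the gas phase, raises the barrier, counted from the separated molecules, by 4.8 kcal/mol.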